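In `N#Cc1ccc(/[CH:1]=[CH:3]/[CH2:2][N:7]=[N+:6]=[N-:9])cc1>>N#Cc1ccc([C@H:1]([CH:3]=[CH2:2])[N:9]=[N+:6]=[N-:7])cc1`, C1 carries a hydrogen and a benzene ring with a cyano group para to the chain, C3 carries a hydrogen and stands between C1 and C2, and C2 is a methylene group that holds the azide through N7. On the right of the arrow, the azide stands on C1 through its other end, N9, C1 bears four different groups, and C2 is the methylene end of a vinyl group. As drawn, from left to right, this step is a [3,3]-sigmatropic shift of an allylic azide (Winstein rearrangement). Reading the two sides against each other, N9-C1 forms and N7-C2 breaks. C2-C3 rises to a double bond, and C3-C1 drops to a single bond. N6 is the central atom of the azide on both sides. How high is the barrier to this shift, and what reaction energy goes with it? How far do these numbers differ from one level of theory to the next?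

The saddle point and the minima on both sides were optimised at B3LYP-D3(BJ)/def2-SVP in the gas phase; every other level here is a single point on those geometries. Barriers are counted from the reactant at its lowest located minimum; unless something else is named they are given in electronic energy, in the gas phase, at B3LYP-D3(BJ)/def2-SVP. The geometry's own level gives a barrier in electronic energy above the reactant at its lowest located minimum at B3LYP-D3(BJ)/def2-SVP in the gas phase that comes to 25.9 kcal/mol. For the two sides, the calculation arrives at a reaction energy in electronic energy between the separate, relaxed molecules of the two sides at B3LYP-D3(BJ)/def2-SVP in the gas phase that comes to 4.4 kcal/mol.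

Basis sets come first: the level to ask about next is B3LYP-D3(BJ)/6-31G(d). Its single point yields a barrier in electronic energy above the reactant at its lowest located minimum at B3LYP-D3(BJ)/6-31G(d)//B3LYP-D3(BJ)/def2-SVP in the gas phase that comes to 23.1 kcal/mol. The two sides stand at a reaction energy in electronic energy between the separate, relaxed molecules of the two sides at B3LYP-D3(BJ)/6-31G(d)//B3LYP-D3(BJ)/def2-SVP in the gas phase that comes to 4.8 kcal/mol. Set against B3LYP-D3(BJ)/def2-SVP, B3LYP-D3(BJ)/6-31G(d)//B3LYP-D3(BJ)/def2-SVP lowers the barrier, counted from the reactant at its lowest located minimum, by 2.8 kcal/mol, both in electronic energy in the gas phase.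

Two further levels share one basis set and carry other functionals. What do they give? The first of them comes out with a barrier in electronic energy above the reactant at its lowest located minimum at M06-2X/def2-TZVP//B3LYP-D3(BJ)/def2-SVP in the gas phase that comes to 29.4 kcal/mol. For the two sides it returns a reaction energy in electronic energy between the separate, relaxed molecules of the two sides at M06-2X/def2-TZVP//B3LYP-D3(BJ)/def2-SVP in the gas phase that comes to 3.2 kcal/mol. Set against B3LYP-D3(BJ)/def2-SVP, M06-2X/def2-TZVP//B3LYP-D3(BJ)/def2-SVP raises the barrier, counted from the reactant at its lowest located minimum, by 3.5 kcal/mol, both in electronic energy in the gas phase. The second comes out with a barrier in electronic energy above the reactant at its lowest located minimum at ωB97M-V/def2-TZVP//B3LYP-D3(BJ)/def2-SVP in the gas phase that comes to 28.3 kcal/mol. The step as a whole stands at a reaction energy in electronic energy between the separate, relaxed molecules of the two sides at ωB97M-V/def2-TZVP//B3LYP-D3(BJ)/def2-SVP in the gas phase that comes to 2.4 kcal/mol. Set against B3LYP-D3(BJ)/def2-SVP, ωB97M-V/def2-TZVP//B3LYP-D3(BJ)/def2-SVP raises the barrier, counted from the reactant at its lowest located minimum, by 2.4 kcal/mol, both in electronic energy in the gas phase.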